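The question is which bonds change in the step `CC1(N)C[CH:3](O)[C:5]1(C)[OH:4]>>CC(N)(C[CH2:3]O)[C:5](C)=[O:4]`, and what its barrier comes to in two kinds of calculation on one set of geometries, beside the steps of its class. C5 bears a methyl group and a hydroxyl group, whose oxygen is O4 and whose hydrogen is H4; its neighbour C3 bears a second hydroxyl group and one hydrogen of its own. C3 and C5 are directly bonded and belong to a four-membered carbon ring. The two remaining ring carbons are a methylene group, bonded to C3, and a carbon bonded to C5 that bears a methyl group and an amino group and no hydrogen. What is called its class here: steps of two public data sets, computed anew, whose bonds form, break and change in order between the same elements and in the same pattern as this one's.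

The reactant is one molecule, a ring diol with an amino group, and the product is its isomer, so nothing joins or leaves in this step. One bond forms and two bonds break. H4 passes from O4 to C3: O4-H4 breaks and C3-H4 forms. C3-C5 breaks in the same step, and the four-membered carbon ring opens. C5-O4 rises to a double bond. At the saddle point C3, H4, O4 and C5 form a ring of four atoms. The product is an open chain with two new features: a methyl ketone, whose carbonyl carbon C5 is joined to the carbon bearing the amino group, and a primary alcohol end at C3, which now bears two hydrogens, the former H4 among them, and its original hydroxyl group. The amino group, the hydroxyl group on C3 and both methyl groups keep their places as drawn.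

Electronic energies in the gas phase, barriers from the minimum at the reactant end of the path; both levels on geometries from B3LYP-D3(BJ)/def2-SVP. 73.2 kcal/mol at B3LYP/def2-SVP, 72.8 kcal/mol at B3LYP-D3(BJ)/def2-SVP: this step's barrier moves by -0.4 kcal/mol between the two. Among the 194 steps of its class computed alike the median move is 0.0 kcal/mol; between -0.4 kcal/mol and +0.4 kcal/mol lie eight of ten: this step lies at the lower edge of that span. Between B3LYP/def2-SVP and B3LYP-D3(BJ)/def2-SVP the class's median move is small, 0.0 kcal/mol: on a next step of this class computed alike it is the allowance that counts: 0.4 kcal/mol around the barrier at B3LYP/def2-SVP with the median added, as in eight of ten or more of these steps. For this step the sum is 73.2 kcal/mol and the barrier at B3LYP-D3(BJ)/def2-SVP 72.8 kcal/mol: 0.4 kcal/mol apart, within the allowance; without the median added the miss is 0.4 kcal/mol; this step is itself among the 194 steps counted.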